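`N[CH:2]=[O:7].C=[CH:8][NH2:6]`

Two bonds have to be made in this step, C2-N6 and O7-C8, and one has to be given up, N6-C8. The partners are `N[CH:2]=[O:7]`, whose carbonyl carbon is C2 and whose carbonyl oxygen is O7, and `C=[CH:8][NH2:6]`, in which the amino nitrogen N6 is attached to the vinylic carbon C8. In the product `C=[CH:8][O:7][CH:2](N)[NH2:6]` the amino group has left C8 and is attached to C2, while O7 has taken its place on C8. The carbonyl bond C2-O7 drops to a single bond. C2 ends with two amino groups and one vinyloxy group. At the saddle point the reacting atoms C2, N6, C8 and O7 form a ring of four atoms.

All stationary points of the step were optimised at B3LYP-D3(BJ)/def2-SVP in the gas phase; the remaining levels enter as single points on those structures. A word on conventions is needed here: unless something else is named, an energy here is an electronic energy at B3LYP-D3(BJ)/def2-SVP in the gas phase, and a barrier is counted from the separated molecules.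

How high is the saddle point above the two separate molecules? The optimisation level itself yields a barrier in electronic energy above the separated molecules at B3LYP-D3(BJ)/def2-SVP in the gas phase that comes to 64.3 kcal/mol.

What does this number become when the energies are evaluated anew at the other levels? Taken in turn, the next level returns a barrier in electronic energy above the separated molecules at M06-2X/def2-TZVP//B3LYP-D3(BJ)/def2-SVP in the gas phase that comes to 63.0 kcal/mol. Set against the starting value, in electronic energy in the gas phase, the change from B3LYP-D3(BJ)/def2-SVP to M06-2X/def2-TZVP//B3LYP-D3(BJ)/def2-SVP lowers the barrier, counted from the separated molecules, by 1.3 kcal/mol.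

The third level then provides a barrier in electronic energy above the separated molecules at ωB97M-V/def2-TZVP//B3LYP-D3(BJ)/def2-SVP in the gas phase that comes to 62.2 kcal/mol. For this last case, in electronic energy in the gas phase, the change from B3LYP-D3(BJ)/def2-SVP to ωB97M-V/def2-TZVP//B3LYP-D3(BJ)/def2-SVP lowers the barrier, counted from the separated molecules, by 2.1 kcal/mol.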